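The bonds to be made and broken can be read off the labelled atoms of this reaction: `COC(=O)[C@:8]12C[C@@H](c3nccs3)[C@H:1]([CH:5]=[CH:6]1)[O:3][C:7]2=O>>COC(=O)[C:8]1=[CH:6][CH:5]=[CH:1][C@H](c2nccs2)C1.O=[C:7]=[O:3]`. As drawn, from left to right, this step is a retro-Diels-Alder loss of carbon dioxide from the bicyclic adduct of a 2-pyrone and an alkene.

The reactant is a bridged bicyclic lactone with C8 and C1 as its bridgeheads. Three two-atom bridges join them: the lactone unit of C7 and O3, with C7 as its carbonyl carbon; the alkene unit of C6 and C5; and a saturated unit of a methylene carbon and a methine carbon. That methine carbon stands next to C1 and carries a thiazole ring, attached through the ring carbon between nitrogen and sulfur. A methyl ester stands on C8, which bears no hydrogen, whereas C1, C5 and C6 bear one hydrogen each.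

Two molecules stand on the product side. One is a six-membered carbocycle, a cyclohexadiene that keeps the methyl ester on C8. The other is carbon dioxide, built from C7, O3 and the carbonyl oxygen of the lactone.

C8-C7 breaks, and C1-O3 breaks. No bond forms between atoms that are unconnected in the reactant. C8-C6 rises to a double bond, and C5-C1 rises to a double bond. O3-C7 rises to a double bond as well. C6-C5 drops to a single bond, and it links the two double bonds of the diene.

The class is one in which one molecule becomes two; both reaction energies are differences between the separate, relaxed molecules of the two sides, product side less reactant side; energies, geometries and harmonic frequencies alike come from B3LYP-D3(BJ)/def2-SVP, gas phase; each species counts as an ideal gas at 1 atm, 298.15 K. For this step the calculation gives a reaction energy of -9.3 kcal/mol in electronic energy and of -24.2 kcal/mol in free energy: its correction is -14.9 kcal/mol. The entropy term alone comes to -13.0 kcal/mol: two molecules move and turn freely where one did, and what was vibration is now free motion; beside the entropy term stands -1.9 kcal/mol of zero-point energy and thermal enthalpy. Over 8,144 computed steps of every class in which one molecule becomes two (up to 24 non-hydrogen atoms), the middle one of the corrections is -15.1 kcal/mol; four in five stay between -17.1 kcal/mol and -13.3 kcal/mol; for a similar step of a class not counted here: take 15.1 kcal/mol off its electronic reaction energy; margin 2.0 kcal/mol. The margin is too narrow for some kinds of splitting, though, which take off about 18 kcal/mol. Among 384 counted steps of this class the median correction is -15.2 kcal/mol; -15.6 kcal/mol to -14.8 kcal/mol holds four in five; the step told here stands inside that range. The finer rule puts the reaction energy in free energy of a further step of the class at its electronic reaction energy less 15.2 kcal/mol, margin 0.4 kcal/mol, that range's farthest reach from its median; both margins are on the correction between the two kinds of energy, neither on the level's own error. The coarser rule, worked on this step, gives -24.4 kcal/mol where the calculation has -24.2 kcal/mol: 0.2 kcal/mol apart, inside the coarser rule's margin of 2.0 kcal/mol. With the class's median instead, -9.3 kcal/mol less 15.2 kcal/mol makes -24.5 kcal/mol, 0.3 kcal/mol away from the computed -24.2 kcal/mol, inside the class's margin of 0.4 kcal/mol; the nearer estimate is the coarser one.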